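On seeing `S(c1ccc(F)cc1)c1n(-c2ccc(C)cc2)nc(c1/C=N/OCc1c(C)nn(-c2ccc(cc2)C)[c:4]1[Cl:8])C.c1c[n-:3]cc1>>c1(/C=N/OCc2[c:4](-[n:3]3cccc3)n(-c3ccc(cc3)C)nc2C)c(C)nn(-c2ccc(C)cc2)c1Sc1ccc(cc1)F.[Cl-:8]`, the forecaster judged the chlorine-bearing carbon C4 of the pyrazole ring to be poorly activated. The forecaster reasoned that a pyrazole was fairly electron rich and that C4 had no nitro, cyano or carbonyl group to hold negative charge. It reasoned that only the ring nitrogens and the mild pull of the oxymethyl arm would help. The forecaster thought a stable addition intermediate unlikely. It pictured one concerted step in which chloride would begin to leave as the nitrogen bonded. The forecaster judged pyrrolide a delocalised and weakly basic anion that would attack reluctantly. It also expected the partners to be stabilised before reaction, with the anion against the aryl hydrogens and the polar oxime ether arm. The forecaster assumed that charge would stay diffuse over the substrate, which should help somewhat. The forecaster argued that chloride was a much more stable anion than pyrrolide, and it reasoned that this should pull the transition state slightly earlier. The cost of disrupting the aromatic ring would remain, in the forecaster's view. The forecaster concluded with one free energy barrier and two lengths at the saddle point. C4-Cl8 should stretch from its length in the reactant, and C4-N3 should stand somewhat longer than in the product.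

The change drawn is an attack by an anion at an aromatic carbon that bears a halogen. C4 of the substrate carries Cl8, and N3 of the pyrrolide bears the formal negative charge. In the product, N3 is bonded to C4 and Cl8 is chloride. A neural network potential named OrbMol v2 yielded structures and energies. Numbers mean gas-phase free energy (298 K and 1 atm, low modes treated after Grimme), counted from the complex of both partners, save where noted.

How high is the step? The computation gives a 14.2 kcal/mol barrier. The blind guess of 26.0 kcal/mol for the barrier turned out 11.8 kcal/mol too high. The step also has a -37.6 kcal/mol reaction energy, from the first minimum to the last, where the products stay together as one complex. The path began from one initial conformer.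

The geometry comes next. GFN2-xTB supplied the Wiberg bond orders and the charges. C4-N3 is the new bond. The product side has a C4-N3 separation of 1.40 Å at the path's end, and the saddle point has a C4-N3 distance of 2.01 Å in the transition structure. The guess of 1.85 Å for C4-N3 ended up 0.16 Å too short. The same structure carries a bond order of 0.35 for C4-N3. C4-Cl8 is the bond that breaks. The saddle point carries a bond order of 0.90 for C4-Cl8. The reactant side has a C4-Cl8 separation of 1.71 Å in the path's first minimum, and the saddle point has a C4-Cl8 length of 1.77 Å in the transition structure. The guess of 2.15 Å for C4-Cl8 came out 0.38 Å too long. The potential imitates ωB97M-V/def2-TZVPD. The energy of the saddle point was lowered by three tenths of a kcal/mol, to match DFT on similar steps.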